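Student: In `C=C[C@](C)(N)CC=O`, which bonds have to change to give `C=C(C)N` and `C=CC=O`, and how does the path between them run?

Start with what is drawn, using the labels in `C=[CH:9][C@:7](C)(N)[CH2:3][CH:5]=O`. C7 is a saturated carbon with four different neighbours: a methyl group, an amino group, the vinyl carbon C9 and the methylene carbon C3. C3 in turn carries the formyl carbon C5, whose oxygen stays where it is throughout. Now compare with the products. The formyl carbon ends up on the vinyl carbon, so C5-C9 forms. The vinyl group leaves the saturated centre, so C7-C9 breaks. The formyl carbon leaves the methylene, so C3-C5 breaks. What remains of the old skeleton keeps the methyl and amino groups on C7, and C7-C3 rises to a double bond. The four reacting atoms C3, C5, C9 and C7 close a ring of four atoms at the transition state.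

A forecaster who saw only these structures reasoned as follows. It thought that carrying a carbon group across a four-membered array would give poor overlap at C5 and should be costly. The forecaster argued that the nitrogen lone pair on C7 could feed the growing C7-C3 double bond as C3-C5 lengthens, so that C3-C5 should give way before C5-C9 forms. The forecaster pictured the carbonyl oxygen taking up the negative charge that would build on the departing formyl fragment. From this it expected a path in two stages, a cleavage and then a migration with the final rupture. It expected a single transition state sitting centrally along the way. The forecaster judged that help from the amino group should keep the barrier from being extreme.

Now walk the path itself. Two conventions before any number: the bond orders are of Wiberg's kind, in the IAO basis, and unless something else is named, an energy here is an electronic energy at B3LYP-D3(BJ)/def2-SVP in the gas phase, and a barrier is counted from the minimum at the reactant end of the path.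

The place to look on the way up is the vinyl carbon C9, which has one partner to give up and another to take on, with the bond from the methylene to the formyl carbon as the third thing to watch. In the calculation, 25% into the stretch of the path in which the bonds change, the electronic energy at B3LYP-D3(BJ)/def2-SVP in the gas phase stands at 49.6 kcal/mol above the minimum at the reactant end of the path; C5-C9 is 2.10 Å long (bond order 0.23), C7-C9 is 2.03 Å long (0.61), C3-C5 is 1.53 Å long (0.94).

Where is the top? The transition state lies at 42% of the stretch of the path in which the bonds change. The climb to it amounts to a barrier in electronic energy above the minimum at the reactant end of the path at B3LYP-D3(BJ)/def2-SVP in the gas phase that comes to 61.4 kcal/mol. A single-point energy on the same geometries yields a barrier in electronic energy above the minimum at the reactant end of the path at ωB97M-V/def2-TZVP//B3LYP-D3(BJ)/def2-SVP in the gas phase that comes to 66.6 kcal/mol. On the height, then, the blind forecast of 42.0 kcal/mol for the barrier in electronic energy above the minimum at the reactant end of the path at B3LYP-D3(BJ)/def2-SVP in the gas phase was 19.4 kcal/mol too low. As for the location of the saddle point, the blind forecast that the transition state would be central holds: judged by how far the bond changes have come, the transition state is central.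

Just beyond the top, look at the same three contacts again, and especially at what still ties C5 to C3. There, 49% into the stretch of the path in which the bonds change, the electronic energy at B3LYP-D3(BJ)/def2-SVP in the gas phase stands at 59.1 kcal/mol above the minimum at the reactant end of the path; C5-C9 is 1.77 Å long (bond order 0.72), C7-C9 is 2.34 Å long (0.13), C3-C5 is 1.59 Å long (0.84).

That brings us to your question of sequence. Along the path C7-C9 changes before C3-C5. Between the formyl carbon's old bond and its new one, the blind forecast that C3-C5 would change before C5-C9 along the path does not hold: along the path C3-C5 lags behind C5-C9. The forecast that the path would run in two stages does not hold: the path runs in one stage.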